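`[CH2:8]=[N+:5]=[N-:7].C[Si](C)(C)[C:3]#[CH:4]>>C[Si](C)(C)[C:3]1=[CH:4][N:7]=[N:5][CH2:8]1`

`[CH2:8]=[N+:5]=[N-:7].CC(C)[C:3]#[CH:4]>>CC(C)[C:3]1=[CH:4][N:7]=[N:5][CH2:8]1`

One class holds both reactions shown: taken from left to right as drawn, either one is a 1,3-dipolar cycloaddition of a diazo compound to an alkyne.

The one change between the two drawings is the group on C3: a trimethylsilyl group in the trimethylsilyl member, an isopropyl group in the isopropyl member. Each left-hand side holds two molecules: the diazo compound, with its methylene carbon C8 joined through N5 to the end nitrogen N7, and an alkyne, with C3 triple-bonded to C4, where C4 carries the hydrogen. Each right-hand side holds one molecule, a ring of five atoms running C3, C4, N7, N5, C8. Two bonds are new there: C8-C3 forms and N7-C4 forms. Two multiple bonds are gone as drawn: C8-N5 drops to a single bond, and the C3-C4 triple bond drops to a double bond. The changed group sits directly on C3 on both sides, so it stands on an atom whose bonds change.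

Both reaction energies are defined alike: the difference between the separate, relaxed molecules of the two sides, with the left-hand side subtracted; reaction energies are ranked with their signs, the more negative being the lower, and not ranked at 1.0 kcal/mol or less apart; the reaction energies compared are electronic ones, from the single level B3LYP-D3(BJ)/def2-SVP; structures are not part of the comparison: reactants and products are the gas-phase ones in both media.

The trimethylsilyl member has a reaction energy of -49.8 kcal/mol in the gas phase, the isopropyl member one of -54.2 kcal/mol; the isopropyl member's reaction energy is the lower of the two, by 4.4 kcal/mol.

For the reaction energy in a conductor-like polarizable continuum model of toluene the calculation returns -50.5 kcal/mol for the trimethylsilyl member and -55.3 kcal/mol for the isopropyl member: the isopropyl member is lower in reaction energy by 4.8 kcal/mol.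

The isopropyl member's reaction energy less the trimethylsilyl member's equals the energy of an exchange on paper, in which the isopropyl member's reaction runs forwards and the trimethylsilyl member's backwards.

Putting the conductor-like model of toluene in place of the gas phase shifts the trimethylsilyl member's reaction energy by -0.7 kcal/mol and the isopropyl member's by -1.1 kcal/mol; the difference reads -4.4 kcal/mol in the gas phase and -4.8 kcal/mol in the conductor-like model of toluene and so changes by 0.4 kcal/mol.

In this class, where 329 pairs of 315 reactions are counted, the median shift of a reaction energy is 0.5 kcal/mol in size, the median change of a difference 0.3 kcal/mol; eight in ten differences change by 0.8 kcal/mol or less; for the 261 pairs that can be ranked in the gas phase, the ranking in the conductor-like model of toluene is the same in 241, reversed in none and too close to call in 20; that count includes this pair.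

For a pair of the class that was not counted, the difference in the conductor-like model of toluene can be put equal to the one in the gas phase, a rule that is off by 0.8 kcal/mol or less eight times out of ten; in 241 of the 261 ranked pairs the lower member stays the same; for a single reaction energy the median shift is 0.5 kcal/mol, above the difference's 0.3 kcal/mol yet under two times that; agreement between the two settings is counted; the accuracy of the continuum model is a separate matter.

This pair: a change of 0.4 kcal/mol in the difference, within the 0.8 kcal/mol that covers eight pairs in ten; and the isopropyl member keeps the lower reaction energy from the gas phase to the conductor-like model of toluene.

How often such an estimate holds was counted on some computed cases of the class; for further cases it may hold less often.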